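Look at which groups sit on the reacting atoms in `COC[C:3]1=[CH:1][C:2](=O)[C@@H:9]1C#N>>COC/[C:3]([CH:1]=[C:2]=O)=[CH:9]/C#N`: C9 carries a cyano group and one hydrogen, C3 carries a methoxymethyl group, C2 carries a carbonyl oxygen, and C1 carries one hydrogen.

As drawn, from left to right, this step is an electrocyclic ring opening of a cyclobutenone to a vinylketene.

What do you have on the left? The molecule is a cyclobutenone, a four-membered ring. Walking round it, you meet C3, C1, C2 and C9, and C9 closes back onto C3. The ring double bond lies between C3 and C1, and C9 is drawn as a stereocentre, bonded to C2 and C3.

And on the right? You have an open chain with no ring in it. C2 is now the central carbon of a ketene, with one double bond to oxygen and one to C1. C9 is an alkene carbon, and the stereocentre is gone.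

Which bonds are new, and which are gone? No pair of atoms is joined on the right that was apart on the left, and C2-C9 breaks. In the drawing, C1-C3 drops to a single bond, C2-C1 rises to a double bond, and C3-C9 rises to a double bond.

Reaction energies are differences between the minima at the two ends of the path; the two levels differ in how the energy is computed, not in the structures: the geometries are those of B3LYP-D3(BJ)/def2-SVP; the energies are electronic, in the gas phase.

The reaction energy of this step is -10.1 kcal/mol at B3LYP-D3(BJ)/def2-SVP, -6.6 kcal/mol at ωB97M-V/def2-TZVP; that is a shift of +3.5 kcal/mol.

Within the class, over 127 counted steps, the same change of level shifts the reaction energy by +3.3 kcal/mol in the median, by +1.9 kcal/mol to +5.0 kcal/mol in eight of ten; among those counted, this step lies inside that span.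

With a further step of this class in hand, its reaction energy at B3LYP-D3(BJ)/def2-SVP plus 3.3 kcal/mol stands for the one at ωB97M-V/def2-TZVP, usually to within 1.7 kcal/mol, as far as that span reaches from the median; such a margin covers the move from one level to the other and says nothing of the error left at the second.

For this step the rule yields -10.1 kcal/mol plus 3.3 kcal/mol, that is -6.8 kcal/mol, against -6.6 kcal/mol at ωB97M-V/def2-TZVP; the two values lie 0.2 kcal/mol apart, inside the margin.

How often such an estimate holds was counted on some computed cases of the class; for further cases it may hold less often.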